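Notes to self, written so that I can rebuild this step from the structures alone. Reactant end, every bond still as drawn. The full reaction with its labels: `CC[S@@:9](=O)C1CCC1.C[C:8](=[O:5])[O:6][OH:3]>>CC[S@@:9](=O)(C1CCC1)=[O:3].C[C:8]([OH:5])=[O:6]`. On the left, `CC[S@@:9](=O)C1CCC1` has S9 carrying an ethyl group, a cyclobutyl ring of four carbons and one oxygen. Its partner `C[C:8](=[O:5])[O:6][OH:3]` is a chain running from a methyl group through C8 to O6, O3 and H3, with O5 doubly bonded to C8.

As drawn, from left to right, this step is an oxidation of a sulfoxide to a sulfone by a peracid.

On the right, `CC[S:9](=O)(=[O:3])C1CCC1` has a second oxygen on S9, namely O3, and `C[C:8](=[O:6])[OH:5]` has the former H3 on O5. Reading across the drawing, two bonds form, S9-O3 and H3-O5, and two break, O3-H3 and O3-O6. So O3 moves from O6 over to S9, and H3 moves from O3 over to O5. At C8, O6-C8 rises to a double bond and C8-O5 drops to a single bond.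

Two conventions for everything that comes now. The level is B3LYP-D3(BJ)/def2-SVP in the gas phase and the energies are given in electronic energy, unless something else is named; a barrier is counted from the complex of the two partners. By bond order is meant the Wiberg bond order in the IAO basis.

Look at the atoms around O3: at 26% of the stretch of the path in which the bonds change the electronic energy at B3LYP-D3(BJ)/def2-SVP in the gas phase is 10.9 kcal/mol above the complex of the two partners, with S9-O3 at 2.24 Å (bond order 0.25), H3-O5 at 1.71 Å (0.12), O3-H3 at 1.00 Å (0.74), O3-O6 at 1.71 Å (0.62).

Where does the transition state lie on this stretch? The transition state comes at 32% of the stretch of the path in which the bonds change. The calculation gives an 11.1 kcal/mol barrier in electronic energy above the complex of the two partners at B3LYP-D3(BJ)/def2-SVP in the gas phase. The same transition state carries a 19.9 kcal/mol barrier in electronic energy above the complex of the two partners at ωB97M-V/def2-TZVP//B3LYP-D3(BJ)/def2-SVP in the gas phase.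

How far have S9-O3, H3-O5, O3-H3 and O3-O6 moved at that saddle point? The four forming and breaking bonds have made 21% of their change in bond order at the transition state, on average: by that measure (under 40% early, over 60% late) it is early; where it lies on the way, in per cent of the stretch, is another measure. And how do O3-O6 and S9-O3 stand against each other there? O3-O6 is further along than S9-O3 at the transition state.

The path runs in one stage. Do the bonds on O3 change together or one after the other? Along the path S9-O3 lags behind O3-O6. Where on the stretch does each of these two reach the midpoint of its change? O3-O6 reaches half of its change at 38% of the stretch of the path in which the bonds change, and S9-O3 reaches half of its change at 58% of that stretch. How does H3-O5 stand against S9-O3? Along the path H3-O5 lags behind S9-O3. And what about H3 on its way from O3 to O5, with its two bonds H3-O5 and O3-H3? Along the path H3-O5 and O3-H3 change together.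

Now look at H3 and its two neighbours, O3 and O5: at 99% of the stretch of the path in which the bonds change the electronic energy at B3LYP-D3(BJ)/def2-SVP in the gas phase is 35.9 kcal/mol below the complex of the two partners, with S9-O3 at 1.63 Å (bond order 1.00), H3-O5 at 1.03 Å (0.68), O3-H3 at 1.59 Å (0.17), O3-O6 at 2.34 Å (0.02).

The point at 99% of that stretch is not the path's end: its energy stands 28.7 kcal/mol above the minimum at the product end of the path. The step as drawn has a reaction energy of -64.6 kcal/mol in electronic energy between the minima at the two ends of the path at B3LYP-D3(BJ)/def2-SVP in the gas phase. The def2-SVP basis is too small for the bonds of oxidised sulfur. With the geometries unchanged, a better level, ωB97M-V/def2-TZVP, gives this step a reaction energy of -79.1 kcal/mol.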